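`C[CH:5]=[N+:9]=[N-:8].c1ccc(C[C:6]#[CH:7])nc1`

The ring in which the bonds change holds five atoms: C5, N9 and N8 from the diazo compound, C6 and C7 from the alkyne. The reaction as drawn is `C[CH:5]=[N+:9]=[N-:8].c1ccc(C[C:6]#[CH:7])nc1>>C[C@H:5]1[N:9]=[N:8][C:6](Cc2ccccn2)=[CH:7]1`. As drawn, from left to right, this step is a 1,3-dipolar cycloaddition of a diazo compound to an alkyne.

In `C[CH:5]=[N+:9]=[N-:8]`, C5 carries a methyl group and one hydrogen and is doubly bonded to N9, which bears the positive formal charge. N8 stands at the end of this chain and bears the negative formal charge. In `[CH:7]#[C:6]Cc1ccccn1`, C7 is the terminal alkyne carbon and carries a hydrogen, while C6 carries a methylene group joined to the pyridine ring at the carbon next to the ring nitrogen.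

Two bonds form, C5-C7 and N8-C6, and they close the ring. C5-N9 drops to a single bond. C7-C6, a triple bond in the alkyne, is a double bond in the ring as drawn. N9 and N8 are joined by a double bond in that ring, and C5 now carries four single bonds. C5 and C6 stand on either side of C7, so the methyl group and the pyridine-bearing methylene group sit on ring atoms that share C7 as a neighbour.

The structures leave open where the transition state lies on the path, how far the new bonds have come there and how much energy it takes to reach it.

The setting, unless another is named: electronic energy, B3LYP-D3(BJ)/def2-SVP, the gas phase, with a barrier measured from the complex of the two partners. Charges are IAO charges and bond orders are Wiberg bond orders in the IAO basis.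

Where does the transition state lie? The transition state lies at 29% of the stretch of the path in which the bonds change. How far have the two forming bonds come at that point? Early or late is judged here by the bond orders: on average the two forming bonds have come 25% of their way at the transition state (early under 40%, late over 60%), which makes it early; the place on the way, in per cent of the stretch, is a second measure. How high is the barrier? The calculation gives a barrier of 15.2 kcal/mol in electronic energy above the complex of the two partners at B3LYP-D3(BJ)/def2-SVP in the gas phase. Beside it stands a barrier of 17.1 kcal/mol in electronic energy above the complex of the two partners at ωB97M-V/def2-TZVP//B3LYP-D3(BJ)/def2-SVP in the gas phase.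

Along the path the bonds change in one stage. For the atom pairs C5 and C7, and N8 and C6, at 50% of the stretch of the path in which the bonds change, the electronic energy at B3LYP-D3(BJ)/def2-SVP in the gas phase is 7.4 kcal/mol above the complex of the two partners, with C5-C7 at 1.96 Å (bond order 0.64), N8-C6 at 2.19 Å (0.48). C5-C7 and N8-C6 are again the bonds to read: at 97% of that stretch the energy is -38.0 kcal/mol, with C5-C7 at 1.53 Å (bond order 1.00), N8-C6 at 1.60 Å (0.95).

From the point at 97% of that stretch the energy has 14.5 kcal/mol yet to fall to the minimum at the product end of the path. The whole step has a reaction energy of -52.5 kcal/mol in electronic energy between the minima at the two ends of the path at B3LYP-D3(BJ)/def2-SVP in the gas phase.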